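Which bonds, by their atom labels, have to be made and broken in `CC(=O)[C@@H]1[C@@H](C(F)(F)F)[C@H:3]2[C:2](=O)[O:8][C@@H:9]1[CH:6]=[CH:4]2>>O=[C:2]=[O:8].CC(=O)[C@@H]1[C@@H](C(F)(F)F)[CH:3]=[CH:4][CH:6]=[CH:9]1`? As drawn, from left to right, this step is a retro-Diels-Alder loss of carbon dioxide from the bicyclic adduct of a 2-pyrone and an alkene. The reactant is a bicyclic lactone whose bridgeheads are C3 and C9. Three bridges join them: C2 with O8, which forms the lactone; C4 with C6, which carries the one carbon-carbon double bond; and two saturated ring carbons. C2 bears a carbonyl oxygen, and C3 and C9 each carry one hydrogen. The saturated carbon attached to C3 carries the trifluoromethyl group, and the one attached to C9 carries the acetyl group. C3-C2 breaks at one bridgehead and C9-O8 breaks at the other, and no bond forms between atoms that were unbonded in the reactant. O8-C2 rises to a double bond beside the carbonyl oxygen on C2, and these atoms make up the carbon dioxide on the product side. The remaining framework is the other product, a cyclohexadiene whose six-membered ring is carbon throughout. C3-C4 rises to a double bond, C6-C9 rises to a double bond, and C4-C6 drops to a single bond. C3 and C9 are stereocentres in the reactant and alkene carbons in the product. Throughout this class one molecule becomes two; geometries, harmonic frequencies and energies are all computed at B3LYP-D3(BJ)/def2-SVP in the gas phase; both reaction energies are taken between the separate, relaxed molecules of the two sides, the reactant side's energy being taken off the product side's. In electronic energy the reaction energy is -4.4 kcal/mol, with zero-point energy -7.7 kcal/mol: this step's correction comes to -3.3 kcal/mol. Every vibration keeps some energy even at absolute zero, its zero-point energy; where one molecule splits, some of its vibrations turn into translation and rotation of the two parts, which takes from the product side's zero-point energy. Leaving the class aside and counting all 8,144 computed steps in which one molecule becomes two, none larger than 24 non-hydrogen atoms, the corrections centre on a median of -3.8 kcal/mol, with four in five between -5.0 kcal/mol and -2.4 kcal/mol; for any such step of a class not counted here: take 3.8 kcal/mol off its electronic reaction energy; margin 1.4 kcal/mol. Set apart as this class, 384 counted steps show a median correction of -3.6 kcal/mol, with -3.8 kcal/mol to -3.1 kcal/mol for four in five; this step's own correction lies inside that range. On a further step of the class the estimate of the reaction energy with zero-point energy is its electronic reaction energy less 3.6 kcal/mol, give or take 0.5 kcal/mol, as far as that range reaches from the median; such a margin covers the correction alone and says nothing of how accurate either reaction energy is. On this step the coarser rule gives -8.2 kcal/mol against -7.7 kcal/mol computed: 0.5 kcal/mol apart, inside the coarser rule's margin of 1.4 kcal/mol. By the class's rule the estimate is -4.4 kcal/mol less 3.6 kcal/mol, or -8.0 kcal/mol: a gap of 0.3 kcal/mol to the computed -7.7 kcal/mol, inside that rule's margin of 0.5 kcal/mol; on this step the class's rule is the closer of the two.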